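Student: When `C#[N+][NH-]` meets `CO/C=C/[N+](=O)[O-]`, what happens to the bonds on the way to the ring, and how high is the climb?

Tutor: Start with the bookkeeping of bonds, using the labelled reaction `[CH:8]#[N+:9][NH-:7].CO/[CH:3]=[CH:4]/[N+](=O)[O-]>>CO[C@H:3]1[NH:7][N:9]=[CH:8][C@@H:4]1[N+](=O)[O-]`. Two bonds are made: C8-C4 forms, and N7-C3 forms. No bond is broken outright. In the three-atom partner `[CH:8]#[N+:9][NH-:7]`, C8 carries one hydrogen and is drawn with a triple bond to N9, and N9 is joined to N7, which carries a hydrogen and the formal negative charge. In the alkene partner `CO/[CH:3]=[CH:4]/[N+](=O)[O-]`, C3 bears the methoxy group and C4 bears the nitro group. C8-N9 drops to a double bond in the drawing of the product, and C4-C3 drops to a single bond. The product `CO[C@H:3]1[NH:7][N:9]=[CH:8][C@@H:4]1[N+](=O)[O-]` is a five-membered ring made of C3, N7, N9, C8 and C4, so the carbon end of the three-atom partner is joined to the carbon with the nitro group, and the nitrogen end to the carbon with the methoxy group.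

That leaves several things the drawing cannot tell us. Where on the path does the transition state lie? How do the two new bonds stand against each other there? Does the path have one stage or two? And how high is the barrier?

Two conventions are needed for the walk along the path. For the energies, unless something else is named, an energy here is an electronic energy at B3LYP-D3(BJ)/def2-SVP in the gas phase, and a barrier is counted from the complex of the two partners. For the bonds, bond orders are Wiberg bond orders in the IAO basis.

Now look at the two gaps that must close, between C8 and C4 and between N7 and C3, at a point on the way up. 26% into the stretch of the path in which the bonds change, the electronic energy at B3LYP-D3(BJ)/def2-SVP in the gas phase stands at 9.7 kcal/mol above the complex of the two partners; C8-C4 is 2.34 Å long (bond order 0.20), N7-C3 is 2.42 Å long (0.18).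

The next thing to ask is where the top is. In the calculation, the transition state lies at 31% of the stretch of the path in which the bonds change. Taking the bond changes as the yardstick, judged by how far the bond changes have come, the transition state is early. As for the two new bonds at that place, C8-C4 and N7-C3 are about equally far along at the transition state.

Each bond also has its own midpoint. On the carbon side, C8-C4 reaches half of its change at 47% of the stretch of the path in which the bonds change. On the nitrogen side, N7-C3 reaches half of its change at 56% of that stretch. On the shape of the whole route, the path runs in one stage.

How high is the top, then? The optimised saddle point gives a barrier in electronic energy above the complex of the two partners at B3LYP-D3(BJ)/def2-SVP in the gas phase that comes to 10.0 kcal/mol. A second energy on the same geometry gives a barrier in electronic energy above the complex of the two partners at ωB97M-V/def2-TZVP//B3LYP-D3(BJ)/def2-SVP in the gas phase that comes to 10.2 kcal/mol.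

Finally, go to the product end and look at the same two contacts again, now as ring bonds, and at the energy there. 98% into the stretch of the path in which the bonds change, the electronic energy at B3LYP-D3(BJ)/def2-SVP in the gas phase stands at 43.9 kcal/mol below the complex of the two partners; C8-C4 is 1.53 Å long (bond order 0.97), N7-C3 is 1.64 Å long (0.88).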